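Let us begin with what the forecaster has on the board: the drawn structures, the bonds that change, the level and the medium, while the numbers of the calculation stay hidden from it. Here is the step as drawn: `C[C:3]([CH3:8])=[C:2](C)/[CH:6]=[N:9]/c1cccc([N+](=O)[O-])c1>>C[C:3](=[CH2:8])/[C:2](C)=[CH:6]\[NH:9]c1cccc([N+](=O)[O-])c1`. The step drawn here, read from left to right, is a [1,5] sigmatropic shift of hydrogen from a methyl group, cis to the imine carbon and facing the lone pair of nitrogen, to the nitrogen of a 1-azadiene, giving a dienamine.

We read the drawing together. H8 starts on C8, the methyl carbon on C3, and it ends on N9. So the H8-C8 bond breaks and the H8-N9 bond forms. Along the chain, C8-C3 rises to a double bond and C2-C6 rises to a double bond. C3-C2 drops to a single bond and C6-N9 drops to a single bond. A nitro-substituted aryl ring stands on N9.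

From here we can follow the forecaster. The forecaster reasoned that a carbon-hydrogen bond would have to stretch a long way before the new bond would pay back much. It reasoned that the lone pair on N9 would make the new bond cheaper to build. It thought the nitro-substituted ring should draw density from N9 and make that nitrogen a somewhat weaker acceptor of hydrogen. The forecaster expected that to push the barrier up slightly. The forecaster guessed one figure for the barrier from these costs. It expected both bonds to H8 to be stretched and H8 to lie near the midpoint of its transfer. It reasoned that the step would be close to thermoneutral. The forecaster concluded that the transition state should be central, leaning toward neither end.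

Now we turn the board over to the calculation, and we take the climb to begin with. Here the level is ωB97M-V/def2-TZVP//B3LYP-D3(BJ)/def2-SVP in the gas phase, energies are told in electronic energy and a barrier is measured from the minimum at the reactant end of the path, save where something else is named. What does a surrounding continuum do to the climb? At B3LYP-D3(BJ)/def2-SVP, in electronic energy, the SMD (solvation model based on density) continuum model of acetonitrile in place of the gas phase moves the barrier, counted from the reactant at its lowest located minimum, by 0.8 kcal/mol: the two values count as about the same. The other continuum we try gives a second reading: at B3LYP-D3(BJ)/def2-SVP, in electronic energy, the SMD (solvation model based on density) continuum model of toluene in place of the gas phase moves the barrier, counted from the reactant at its lowest located minimum, by 0.3 kcal/mol: the two values count as about the same. Now the height itself. Level after level on the same structures (the saddle point and the minima on both sides, from B3LYP-D3(BJ)/def2-SVP), the barrier in electronic energy above the minimum at the reactant end of the path in the gas phase reads 23.7 kcal/mol at B3LYP-D3(BJ)/def2-SVP, 29.4 kcal/mol at M06-2X/6-31G(d), 21.8 kcal/mol at PBE0-D3(BJ)/def2-SVP, 27.1 kcal/mol at ωB97X-D/def2-TZVP and 28.2 kcal/mol at ωB97M-V/def2-TZVP. The blind forecast of 32.0 kcal/mol for the barrier in electronic energy above the minimum at the reactant end of the path at ωB97M-V/def2-TZVP//B3LYP-D3(BJ)/def2-SVP in the gas phase proved 3.8 kcal/mol too high. Between the two ends of the path the calculation reports a 0.6 kcal/mol reaction energy at ωB97M-V/def2-TZVP//B3LYP-D3(BJ)/def2-SVP in the gas phase, in electronic energy, between the minima at the two ends of the path.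

Next we go to the saddle point, which has a single imaginary frequency of 1820i cm-1. We look at how that motion is shared out. H8-N9 makes up 53% of the stretching of the two forming and breaking bonds in the imaginary mode, and H8-C8 makes up 47% of the stretching of the two forming and breaking bonds in the imaginary mode.

Now the bond that is lost. On the carbon side we read H8-C8 at 1.10 Å at the reactant end of the path, then H8-C8 at 1.38 Å at the transition state. The forecast of 1.40 Å for H8-C8 proved 0.02 Å too long, which counts as a hit. On the nitrogen side the optimised structures have H8-N9 at 1.02 Å at the product end of the path, and the saddle point has H8-N9 at 1.33 Å at the transition state. The forecast of 1.32 Å for H8-N9 proved 0.01 Å too short, which counts as a hit.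

How far has each bond come? By bond order is meant the Wiberg bond order in the IAO basis, by charge the IAO charge, at B3LYP-D3(BJ)/def2-SVP. At the saddle point we write down H8-N9 with a bond order of 0.43 at the transition state and H8-C8 with a bond order of 0.45. Along the chain we add C8-C3 with a bond order of 1.34 and C2-C6 with a bond order of 1.37. Beside them go C3-C2 with a bond order of 1.37 and C6-N9 with a bond order of 1.45. For the atoms, we pair each charge with its partner in the reactant. The migrating atom has 0.15 e on H8 at the reactant end of the path, then 0.22 e on H8 at the transition state. The carbon it leaves has -0.39 e on C8 at the reactant end of the path, then -0.45 e on C8 at the transition state. The nitrogen has -0.28 e on N9 at the reactant end of the path, then -0.25 e on N9 at the transition state.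

Along the path the bonds change in one stage. H8-N9 has made 49% of its change in bond order at the transition state, and H8-C8 has made 52% of its change in bond order. On average the two forming and breaking bonds stand at 51% of their change in bond order. As for the overall look of the structure, the blind forecast that the transition state would be central holds: the saddle point is central.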